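Two bonds have to be made in `[CH:9]#[N+:3][CH2-:2].[CH2:6]=[O:5]>>[CH:9]1=[N:3][CH2:2][O:5][CH2:6]1`: C9-C6 and C2-O5. Nothing has to be broken outright; C6-O5 drops to a single bond. The step drawn here, read from left to right, is a 1,3-dipolar cycloaddition of a nitrile ylide to a carbonyl group. The left-hand partner `[CH:9]#[N+:3][CH2-:2]` is a chain of three heavy atoms. C9, at one end, carries one hydrogen and is triply bonded to N3, which bears the formal positive charge. C2, at the other end, is a methylene carbon with the formal negative charge. The right-hand partner `[CH2:6]=[O:5]` holds a double bond between C6 and O5, and neither atom bears a formal charge. In the drawn product C9 is joined to C6 and C2 is joined to O5, so a ring closes. The product `[CH:9]1=[N:3][CH2:2][O:5][CH2:6]1` has a five-membered ring. All five heavy atoms of the two partners stand in that ring: going round from C9 one passes N3, C2, O5 and C6, and so returns to C9. O5 ends up bonded to the two carbons C2 and C6, and each of these keeps its two hydrogens. C9 keeps its one hydrogen and is doubly bonded to N3 in the ring. The formal charges of the left-hand partner are gone from the drawing. The path can now be followed from the reactant end. The level is B3LYP-D3(BJ)/def2-SVP in the gas phase and the energies are given in electronic energy, unless something else is named; a barrier is counted from the complex of the two partners. The bond orders are of Wiberg's kind, in the IAO basis and the charges are IAO charges. The path has a single stage. The two distances to watch are C9-C6 and C2-O5. 2% into the stretch of the path in which the bonds change, the electronic energy at B3LYP-D3(BJ)/def2-SVP in the gas phase stands at 1.0 kcal/mol above the complex of the two partners; C9-C6 is 2.48 Å long (bond order 0.16), C2-O5 is 2.67 Å long (0.06). Where does the transition state lie? The transition state lies at 29% of the stretch of the path in which the bonds change. How high does it stand? The calculation gives a barrier in electronic energy above the complex of the two partners at B3LYP-D3(BJ)/def2-SVP in the gas phase that comes to 3.2 kcal/mol. Beside it stands a barrier in electronic energy above the complex of the two partners at ωB97M-V/def2-TZVP//B3LYP-D3(BJ)/def2-SVP in the gas phase that comes to 3.7 kcal/mol. How far have the forming bonds moved at the transition state, in terms of bond order? The two forming bonds have made 23% of their change in bond order at the transition state, on average: by that measure (under 40% early, over 60% late) it is early; where it lies on the way, in per cent of the stretch, is another measure. Toward the close of the stretch the bonds to read are again C9-C6 and C2-O5. 98% into the stretch of the path in which the bonds change, the electronic energy at B3LYP-D3(BJ)/def2-SVP in the gas phase stands at 44.3 kcal/mol below the complex of the two partners; C9-C6 is 1.52 Å long (bond order 1.00), C2-O5 is 1.64 Å long (0.84). At 98% of that stretch the path is not yet at its end: the energy there lies 8.8 kcal/mol above the minimum at the product end of the path. The step has a reaction energy in electronic energy between the minima at the two ends of the path at B3LYP-D3(BJ)/def2-SVP in the gas phase that comes to -53.1 kcal/mol. For steps of this kind the more reliable ωB97M-V/def2-TZVP puts the reaction energy about 7 kcal/mol lower than B3LYP-D3(BJ)/def2-SVP does, which would make it about -60 kcal/mol for this step.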